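`CCC[N+:4]#[C-:7].CS[c:2]1[n:1][n:10][c:11](SC)[n:8][n:5]1`

The tetrazine is a six-membered ring. Its atoms run C2, N1, N10, C11, N8, N5 and back to C2. Each of its two carbons, C2 and C11, carries a methylthio group, and these two carbons stand opposite each other across the ring, with the nitrogen pairs N1, N10 and N5, N8 on the two sides. In the isocyanide, the terminal carbon C7 is bound to N4 alone, and N4 carries the propyl chain. The reaction as drawn is `CCC[N+:4]#[C-:7].CS[c:2]1[n:1][n:10][c:11](SC)[n:8][n:5]1>>CCC[N:4]=[C:7]1[C@:2]2(SC)[N:1]=[N:10][C@@:11]1(SC)[N:8]=[N:5]2`.

The step drawn here, read from left to right, is a [4+1] cycloaddition of an isocyanide to a 1,2,4,5-tetrazine.

Reading the two sides against each other, two bonds form, C7-C2 and C7-C11, and both end on the same carbon, C7. That carbon then bridges C2 and C11, which stay linked through N1 and N10 on one side and through N5 and N8 on the other. C2-N5, C2-N1, N8-C11 and C11-N10 drop to single bonds, while N5-N8 and N10-N1 rise to double bonds. C7-N4 is drawn as a double bond on the product side. Each methylthio group stays on its carbon in the drawing, and the propyl chain stays on N4.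

The atoms to watch from here are C7, C2 and C11. For the numbers that come, unless something else is named, an energy here is an electronic energy at B3LYP-D3(BJ)/def2-SVP in the gas phase and a barrier is counted from the complex of the two partners. The charges are IAO charges and the bond orders are of Wiberg's kind, in the IAO basis. How far does C7 stand from C2 and C11 on the way to the transition state, and at what energy? Once 25% of the stretch of the path in which the bonds change lies behind, the electronic energy at B3LYP-D3(BJ)/def2-SVP in the gas phase has come to 17.8 kcal/mol above the complex of the two partners; C7-C2 measures 2.29 Å (bond order 0.14), C7-C11 measures 2.33 Å (0.13).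

Where does the transition state lie? The transition state comes at 49% of the stretch of the path in which the bonds change.

What separates C7 from its two ring carbons at that point? Once 49% of the stretch of the path in which the bonds change lies behind, the electronic energy at B3LYP-D3(BJ)/def2-SVP in the gas phase has come to 25.7 kcal/mol above the complex of the two partners; C7-C2 measures 1.88 Å (bond order 0.49), C7-C11 measures 2.06 Å (0.36).

How high is the transition state? The calculation gives a 25.7 kcal/mol barrier in electronic energy above the complex of the two partners at B3LYP-D3(BJ)/def2-SVP in the gas phase. Beside it stands a 25.9 kcal/mol barrier in electronic energy above the complex of the two partners at ωB97M-V/def2-TZVP//B3LYP-D3(BJ)/def2-SVP in the gas phase.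

How far have the bond changes come at the transition state? Judged by how far the bond changes have come at the transition state, 50% on average (under 40% early, over 60% late), the transition state is central; the per cent of the stretch says where it lies on the way, which is another measure. The path runs in one stage.

On the far side of the transition state, C7-C2 and C7-C11 are again the bonds to look at. Once 99% of the stretch of the path in which the bonds change lies behind, the electronic energy at B3LYP-D3(BJ)/def2-SVP in the gas phase has come to 15.2 kcal/mol above the complex of the two partners; C7-C2 measures 1.62 Å (bond order 0.79), C7-C11 measures 1.61 Å (0.80).

From the point at 99% of that stretch the energy has 3.6 kcal/mol yet to fall to the minimum at the product end of the path. The step comes with a reaction energy that comes to 11.6 kcal/mol in electronic energy between the minima at the two ends of the path at B3LYP-D3(BJ)/def2-SVP in the gas phase.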